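`C[N-:7][N+:1]#[C:4]C(F)(F)F.C[C:6](C)=[CH:8]C1CC1`

One partner, `C[N-:7][N+:1]#[C:4]C(F)(F)F`, is the same in all four members: a methyl group sits on N7, which is drawn with a formal negative charge, N1 carries the formal positive charge, and a trifluoromethyl group sits on C4. The other partner is an alkene in which C6 carries two methyl groups and C8 carries one hydrogen and the group that varies. For the cyclopropyl member the whole reaction reads `C[N-:7][N+:1]#[C:4]C(F)(F)F.C[C:6](C)=[CH:8]C1CC1>>C[N:7]1[N:1]=[C:4](C(F)(F)F)[C@@H:8](C2CC2)[C:6]1(C)C`. In every member C4-C8 forms and N7-C6 forms, while C8-C6, drawn double in the alkene, drops to a single bond and N1-C4 drops from a triple to a double bond. At the transition state the reacting atoms form a ring of five atoms. The drawn product, `C[N:7]1[N:1]=[C:4](C(F)(F)F)[C@@H:8](C2CC2)[C:6]1(C)C` in the cyclopropyl case, holds N1, N7, C4, C6 and C8 in a five-membered ring, and the varied group stays on C8.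

The variation therefore sits directly on a reacting atom. The alkene `C[C:6](C)=[CH:8][N+](=O)[O-]` puts the nitrogen of a nitro group on C8, and that nitrogen bears a formal positive charge and two oxygens. The alkene `C[C:6](C)=[CH:8]C(=O)C(F)(F)F` puts a carbonyl carbon on C8, and that carbon bears a trifluoromethyl group. The alkene `C[C:6](C)=[CH:8]C1CC1` joins C8 to one carbon of a three-membered ring, and `COC[CH:8]=[C:6](C)C` joins it to a methylene carbon that bears the methoxy oxygen. In the nitro and trifluoroacetyl members the atom bound to C8 carries a double bond to oxygen; in the cyclopropyl and methoxymethyl members it is a saturated carbon.

From these structures a forecaster could reason about the order of the barriers. The forecaster reasoned that the common partner would behave as a nucleophilic dipole with a high-lying occupied orbital and would pair best with a low-lying vacant alkene orbital. The forecaster expected that the nitro group would lower that vacant orbital most strongly and would give the lowest barrier. The forecaster reasoned that the trifluoroacetyl group would withdraw electrons nearly as strongly through conjugation, but it argued that part of this gain would be lost as C8 pyramidalized, so this member should come second. The forecaster thought that the cyclopropyl group would act as a weak donor through its bent bonds and would help the electrophilic dipole only a little, so this member should come third. The forecaster judged that the saturated methoxymethyl group would activate the double bond least and would give the highest barrier.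

For the energies, the level is ωB97M-V/def2-TZVP//B3LYP-D3(BJ)/def2-SVP in the gas phase, the energies are given in electronic energy and a barrier is counted from the separated molecules, unless something else is named. The blind forecast that the barriers would rise in the order the nitro member, the trifluoroacetyl member, the cyclopropyl member and the methoxymethyl member does not hold: in rising order of the barrier in electronic energy above the separated molecules at ωB97M-V/def2-TZVP//B3LYP-D3(BJ)/def2-SVP in the gas phase: the trifluoroacetyl member, 5.5 kcal/mol; the nitro member, 6.6 kcal/mol, and the methoxymethyl member, 7.0 kcal/mol, about the same; the cyclopropyl member, 8.1 kcal/mol. Across the four members the calculation gives a range of 2.6 kcal/mol between the lowest and the highest value of the barrier in electronic energy above the separated molecules at ωB97M-V/def2-TZVP//B3LYP-D3(BJ)/def2-SVP in the gas phase in the series.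

The next quantity is the energy of the whole reaction. In rising order of the reaction energy in electronic energy between the separate, relaxed molecules of the two sides at ωB97M-V/def2-TZVP//B3LYP-D3(BJ)/def2-SVP in the gas phase: the methoxymethyl member, -76.6 kcal/mol; the cyclopropyl member, -75.1 kcal/mol; the nitro member, -72.0 kcal/mol; the trifluoroacetyl member, -67.2 kcal/mol. Does the reaction energy go along with the barrier here?

Among the four members, in four of the five pairs that differ in both, the lower barrier in electronic energy above the separated molecules at ωB97M-V/def2-TZVP//B3LYP-D3(BJ)/def2-SVP in the gas phase goes with the higher reaction energy between the separate, relaxed molecules of the two sides, in the other one with the lower.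

The geometry at the transition state is the next thing to look at. The forming carbon-carbon bond gives one distance. In rising order of the length of C4-C8 at the transition state: the nitro member, 2.30 Å, and the cyclopropyl member, 2.32 Å, and the methoxymethyl member, 2.32 Å, about the same; the trifluoroacetyl member, 2.38 Å. The forming bond at nitrogen gives the other. In rising order of the length of N7-C6 at the transition state: the trifluoroacetyl member, 2.27 Å; the nitro member, 2.41 Å; the cyclopropyl member, 2.55 Å, and the methoxymethyl member, 2.56 Å, about the same. Does the N7-C6 distance go along with the barrier?

Among the four members, in every pair that differs in both, the lower barrier in electronic energy above the separated molecules at ωB97M-V/def2-TZVP//B3LYP-D3(BJ)/def2-SVP in the gas phase goes with the shorter N7-C6 distance at the transition state; in one further pair the barrier differs though that distance does not.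

By bond order is meant the Wiberg bond order in the IAO basis, at B3LYP-D3(BJ)/def2-SVP. On this measure, the transition state is early in all four members. For the two members with a saturated carbon on C8, on average the two forming bonds stand at 20% of their change in bond order at the transition state of the methoxymethyl member, and on average the two forming bonds stand at 20% of their change in bond order at the transition state of the cyclopropyl member. In the nitro member, on average the two forming bonds stand at 22% of their change in bond order at the transition state of the nitro member, and in the trifluoroacetyl member, on average the two forming bonds stand at 24% of their change in bond order at the transition state of the trifluoroacetyl member. How evenly the two bonds form is a further measure: the same two saturated cases have a synchronicity of 0.85 at the transition state of the methoxymethyl member and a synchronicity of 0.84 at the transition state of the cyclopropyl member. The remaining two have a synchronicity of 0.96 at the transition state of the nitro member and a synchronicity of 0.90 at the transition state of the trifluoroacetyl member. For these two the forming bonds compare directly: C4-C8 and N7-C6 are about equally far along at the transition state of the nitro member, and N7-C6 and C4-C8 are about equally far along at the transition state of the trifluoroacetyl member.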